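On the board we have `CS(=O)(=O)[C:7]([CH:8]=[CH2:4])=[CH2:1].Fc1cc(F)cc([CH:6]=[O:5])c1>>CS(=O)(=O)[C:7]1=[CH:8][CH2:4][C@@H:6](c2cc(F)cc(F)c2)[O:5][CH2:1]1`. Let us start with what sits on the reacting atoms. C7 carries the methylsulfonyl group and stands between C8 and the methylene end C1. C8 bears one hydrogen and links on to the methylene end C4. In the aldehyde, C6 carries a phenyl ring with two fluorine atoms, and O5 is its carbonyl oxygen.

Two new bonds are drawn: C4-C6 forms and C1-O5 forms. C7-C1 drops to a single bond, C4-C8 drops to a single bond, C6-O5 drops to a single bond, and C8-C7 rises to a double bond. A ring of six atoms closes with O5 in it. As drawn, from left to right, this step is a hetero-Diels-Alder reaction of a diene with a heterodienophile.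

How high should the climb be? The forecaster reasoned that the methylsulfonyl group would make the diene electron-poor. It reasoned that an aldehyde oxygen would be a poor nucleophile, so the pairing should lack the polar complementarity that could ease the barrier. The forecaster judged that the two fluorine atoms would help by lowering the aldehyde's empty orbital. The forecaster expected the carbonyl pi bond to be a hard bond to break. For the reaction energy, the forecaster reasoned that two pi bonds would trade for two sigma bonds. One of these would be a strong carbon-oxygen sigma bond, and the product should regain a conjugated vinyl sulfone. The forecaster also thought that giving up the strong carbon-oxygen double bond would leave less gain than an all-carbon case should.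

For the energies, the level is ωB97M-V/def2-TZVP//B3LYP-D3(BJ)/def2-SVP in the gas phase, the energies are given in electronic energy and a barrier is counted from the separated molecules, unless something else is named. The climb comes out as a barrier of 19.7 kcal/mol at ωB97M-V/def2-TZVP//B3LYP-D3(BJ)/def2-SVP in the gas phase, in electronic energy, above the separated molecules. The blind forecast of 27.0 kcal/mol for the barrier in electronic energy above the separated molecules at ωB97M-V/def2-TZVP//B3LYP-D3(BJ)/def2-SVP in the gas phase was 7.3 kcal/mol too high.

Now, from where do we count? The two partners also meet in a complex, and that minimum is a second zero. Starting from that complex, the calculation has a barrier of 26.3 kcal/mol at ωB97M-V/def2-TZVP//B3LYP-D3(BJ)/def2-SVP in the gas phase, in electronic energy, above the complex of the two partners. Staying with the two zeros, we turn to the method that made the geometries. Counted from the complex of the two partners the barrier in electronic energy at B3LYP-D3(BJ)/def2-SVP in the gas phase is 10.1 kcal/mol higher than counted from the separated molecules. The depth of the complex is no sharp number here: in a double-zeta basis close partners borrow each other's basis functions, and that lowers both the complex and the transition state by a few kcal/mol against the separated molecules.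

What of the method itself? We leave the structures alone and change only how their energies are evaluated. Keeping the structures of the saddle point and of the minima on both sides as B3LYP-D3(BJ)/def2-SVP gave them, the barrier in electronic energy above the separated molecules in the gas phase is 13.0 kcal/mol at B3LYP-D3(BJ)/def2-SVP, 14.1 kcal/mol at B3LYP-D3(BJ)/6-31G(d), 18.1 kcal/mol at M06-2X/6-311+G(d,p), 16.2 kcal/mol at M06-2X/6-31G(d) and 19.7 kcal/mol at ωB97M-V/def2-TZVP. Set against the geometry's own numbers, from B3LYP-D3(BJ)/def2-SVP to M06-2X/6-31G(d)//B3LYP-D3(BJ)/def2-SVP the barrier, counted from the separated molecules, rises by 3.2 kcal/mol; both barriers are in electronic energy in the gas phase. In the same way, from B3LYP-D3(BJ)/def2-SVP to M06-2X/6-311+G(d,p)//B3LYP-D3(BJ)/def2-SVP the barrier, counted from the separated molecules, rises by 5.1 kcal/mol; both barriers are in electronic energy in the gas phase.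

Where does the step lead? The path ends with a -16.0 kcal/mol reaction energy at ωB97M-V/def2-TZVP//B3LYP-D3(BJ)/def2-SVP in the gas phase, in electronic energy, between the minima at the two ends of the path. We also have a -11.2 kcal/mol reaction energy at B3LYP-D3(BJ)/def2-SVP in the gas phase, in electronic energy, between the minima at the two ends of the path. The two sides give a -28.2 kcal/mol reaction energy at ωB97M-V/def2-TZVP//B3LYP-D3(BJ)/def2-SVP in the gas phase, in electronic energy, between the separate, relaxed molecules of the two sides. The blind forecast of -15.0 kcal/mol for the reaction energy in electronic energy between the separate, relaxed molecules of the two sides at ωB97M-V/def2-TZVP//B3LYP-D3(BJ)/def2-SVP in the gas phase was 13.2 kcal/mol too high.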